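What sits on the reacting atoms in `O=[N+]([O-])c1ccc(/[CH:7]=[CH:1]/[CH2:5][B:9]2OCCO2)cc1>>O=[N+]([O-])c1ccc([C@@H:7]([CH:1]=[CH2:5])[B:9]2OCCO2)cc1`? On the left, C7 carries one hydrogen and a benzene ring, and that ring has a nitro group at the position opposite C7. C7 is doubly bonded to C1, which carries one hydrogen. The benzene ring on C7 and the carbon C5 on C1 stand trans across this double bond as drawn. C1 is singly bonded to C5, a methylene carbon with two hydrogens, and C5 is bonded to B9.

What does the boron atom carry? B9 has three bonds as drawn: one to C5 and one to each of two oxygens. These oxygens belong to a five-membered ring made of B9, the two oxygens and two methylene carbons. The oxygens are the only neighbours of B9 besides its one carbon.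

What stands on the right? B9 is now bonded to C7, with its five-membered ring intact. C7 carries four different groups: a hydrogen, the benzene ring, B9 and C1. It is drawn with a defined configuration, which the left side has no counterpart for. C1 keeps its one hydrogen and C5 its two, and these two carbons now make up a terminal double bond on C7. The nitro group and its benzene ring are drawn alike on both sides.

The step drawn here, read from left to right, is a 1,3-borotropic shift of an allylboron compound.

Which bonds change between these two structures? One bond forms: B9-C7 is the new bond, between boron and the carbon that bears the benzene ring. One bond breaks: B9-C5 is lost at the methylene carbon. The two carbon-carbon bonds of the chain change their order in opposite senses. C5-C1 rises to a double bond, and C1-C7 drops to a single bond.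

What stays in place? Every hydrogen stays on its carbon, and both sides hold the same atoms, so one molecule turns into an isomer of itself. The boron atom has one carbon neighbour and two oxygen neighbours on each side.

How far a bond has come means the share that it has made of its change in Wiberg bond order between the path's two ends; energies are electronic, at B3LYP-D3(BJ)/def2-SVP, in the gas phase, counted from the minimum at the reactant end of the path. 41.6 kcal/mol is the barrier, +6.4 kcal/mol the reaction energy. The saddle point has B9-C7 at 1.85 Å (bond order 0.47) and B9-C5 at 1.93 Å (bond order 0.42). The 52 steps of its class, computed alike, have a median of 54% for how far the two forming and breaking bonds have come at the saddle point, and eight of ten lie between 51% and 58%; here it is 54% on the mean: this step lies inside that span. These steps split at their median reaction energy, +5.4 kcal/mol: the less uphill half has its saddle points at a median of 53%, the other half at 54%: within a point of each other: in this class the two halves do not part; this step is of the more uphill half. Three classes computed alike, in the order of their median reaction energies, each with that median and with the median of how far the bonds have come at its saddle points: 205 steps of the kind a Curtius rearrangement: -47.6 kcal/mol, 34%; 39 steps of the kind a 1,3-dipolar cycloaddition of a nitrone to an imine: -12.6 kcal/mol, 44%; this step's own class, 52 steps: +5.4 kcal/mol, 54%. On a next step of this step's class allow for 4 points to either side of the class's median: eight of ten or more of its steps lie within that. At the more reliable ωB97M-V/def2-TZVP the median reaction energy for the Curtius rearrangement would be about -56 kcal/mol in place of -47.6 kcal/mol.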